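`COC(=O)[CH:7]=[N+:6]=[N-:5].CCN(C)[C:9]#[N:2]`

The ring of atoms in which the bonds change is C7, N6, N5, N2 and C9: five reacting atoms at the saddle point. Here is the reaction as drawn: `COC(=O)[CH:7]=[N+:6]=[N-:5].CCN(C)[C:9]#[N:2]>>CCN(C)[C:9]1=[N:2][N:5]=[N:6][C@@H:7]1C(=O)OC`. As drawn, from left to right, this step is a 1,3-dipolar cycloaddition of a diazo compound to a nitrile.

Take the diazo compound, `COC(=O)[CH:7]=[N+:6]=[N-:5]`, as the left-hand partner. Its reacting chain runs C7, N6, N5. C7 carries one hydrogen and a methyl ester group, attached through the carbonyl carbon. C7 is double-bonded to N6, and N6 is double-bonded to the end nitrogen, N5. As drawn, N6 has a formal plus charge and N5 a formal minus charge. The ester group stays as drawn on both sides of the arrow.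

The nitrile is `CCN(C)[C:9]#[N:2]`. Its reacting pair is C9 and N2, joined by a triple bond. N2 is the end atom and bears nothing else. C9 carries the amine nitrogen, and that nitrogen has one ethyl and one methyl group on it. This molecule has no formal charges.

Watch the pairing when redrawing this one: carbon pairs with carbon, nitrogen with nitrogen. C7-C9 forms as the new carbon-carbon bond. N5-N2 forms as the new nitrogen-nitrogen bond. C7-N6 drops to a single bond. C9-N2 drops to a double bond.

What is new in `CCN(C)[C:9]1=[N:2][N:5]=[N:6][C@@H:7]1C(=O)OC` is a five-membered ring, three nitrogens in a row between two carbons, and it has no formal charges. C7 is now a stereocentre holding its hydrogen and ester group, and C9 holds the amine nitrogen on the ring.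

B3LYP-D3(BJ)/def2-SVP for energies, geometries and harmonic frequencies alike, ideal gases at 298.15 K and 1 atm each; in this class two molecules meet at the saddle point, and barriers count from the separated molecules. Added here are the changes in zero-point energy and thermal enthalpy and the entropy term, which is minus the temperature times the change in entropy. This reaction's barrier: 20.4 kcal/mol in electronic energy, 35.2 kcal/mol in free energy; the correction is +14.8 kcal/mol. Two molecules become one unit at the saddle point, so free motion turns into vibration: the entropy term alone comes to +14.1 kcal/mol. Over 47 counted reactions of the class: a median of +13.9 kcal/mol, +12.7 kcal/mol to +14.6 kcal/mol for four in five; here it lies over that range. A margin of 1.2 kcal/mol around the electronic barrier plus 13.9 kcal/mol took in at least four in five of these reactions: keep it for a further reaction. 20.4 kcal/mol plus 13.9 kcal/mol makes 34.3 kcal/mol; computed: 35.2 kcal/mol; the gap, 0.9 kcal/mol, lies inside the margin; the margin is the longer of that range's two sides from the median, so a reaction beyond the end nearer the median can still lie inside it.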